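Take the step below: which bonds change, what does its transition state look like, and how high is its barrier?

In `C/[N+:1]([CH2-:6])=[CH:2]\c1ccc(F)cc1.C[C:3]#[C:4]Br>>C[N:1]1[CH2:6][C:3](C)=[C:4](Br)[C@H:2]1c1ccc(F)cc1`, C2 carries a fluorophenyl group and one hydrogen, N1 carries a methyl group and a positive formal charge, and C6 is a methylene end with a negative formal charge. On the other molecule, C3 carries a methyl group and C4 carries the bromine. The step drawn here, read from left to right, is a 1,3-dipolar cycloaddition of an azomethine ylide to an alkyne. Partner A is `[CH2-:6]/[N+:1](C)=[CH:2]/c1ccc(F)cc1`, which bears N1, C2 and C6, and partner B is `C[C:3]#[C:4]Br`, which bears C3 and C4.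

What must change to get from left to right? Two bonds form, C2-C4 and C6-C3. They close a five-membered ring of N1, C2, C4, C3 and C6. C2-N1 drops to a single bond, and the triple bond C4-C3 becomes a double bond.

By bond order is meant the Wiberg bond order in the IAO basis, by charge the IAO charge, at B3LYP-D3(BJ)/def2-SVP. Which of the two new bonds has come further at the saddle point, and where does that point lie between the two ends of the path? The optimised transition state has lengths of 2.61 Å for C2-C4 and 2.58 Å for C6-C3 at the transition state. The closed ring has a C2-C4 distance of 1.51 Å at the product end of the path and a C6-C3 distance of 1.51 Å. In the language of bond orders, the two new bonds stand as C2-C4 with a bond order of 0.14 at the transition state and C6-C3 with a bond order of 0.16. On average the two forming bonds stand at 15% of their change in bond order, and at the transition state, C6-C3 and C2-C4 are about equally far along. The step has a synchronicity of 0.96 at the transition state. Among the bonds already drawn, the same structure holds C2-N1 with a bond order of 1.31 at the transition state and C4-C3 with a bond order of 2.59. The saddle point is early, and the path has a single stage.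

Which partner gives electrons on the way to this point? Partner A has given up 0.14 e of charge at the transition state, and partner B has taken up 0.14 e of charge at the transition state. The methylene end shows a charge of -0.37 e on C6 at the reactant end of the path beside a charge of -0.30 e on C6 at the transition state. On the orbital side, the gap from the HOMO of partner A to the LUMO of partner B at B3LYP-D3(BJ)/def2-SVP, 4.6 eV, is smaller than the gap from the HOMO of partner B to the LUMO of partner A at B3LYP-D3(BJ)/def2-SVP, 5.8 eV.

What does it cost to bend each partner into shape, and what comes back once they meet? The level is ωB97M-V/def2-TZVP//B3LYP-D3(BJ)/def2-SVP in the gas phase, the energies are given in electronic energy and a barrier is counted from the complex of the two partners, unless something else is named. In the calculation, the electronic distortion energy of partner B at B3LYP-D3(BJ)/def2-SVP in the gas phase, 7.6 kcal/mol, is larger than that of partner A, 2.8 kcal/mol. Against this cost stands an electronic interaction energy of -12.8 kcal/mol between the two distorted partners at the transition state at B3LYP-D3(BJ)/def2-SVP in the gas phase.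

How high is the climb from the complex? The calculation gives a 4.4 kcal/mol barrier at ωB97M-V/def2-TZVP//B3LYP-D3(BJ)/def2-SVP in the gas phase, in electronic energy, above the complex of the two partners. And where does the step end, once the ring is closed? The computed path closes with a reaction energy of -89.8 kcal/mol at ωB97M-V/def2-TZVP//B3LYP-D3(BJ)/def2-SVP in the gas phase, in electronic energy, between the minima at the two ends of the path.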